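Which groups sit on or next to the reacting atoms? The reaction as drawn is `O=[N+]([O-])c1ccc(C[C:9]#[CH:2])cc1.Cl[B:6](Cl)[Cl:3]>>O=[N+]([O-])c1ccc(C/[C:9](=[CH:2]/[B:6](Cl)Cl)[Cl:3])cc1`.

The step drawn here, read from left to right, is a haloboration of an alkyne, boron and the halogen adding to one side over four centres.

What is the first molecule? It is a terminal alkyne. C2 is its end carbon and carries one hydrogen. C9, the inner alkyne carbon, carries a methylene group, and that methylene joins a benzene ring. The ring bears a nitro group para to the methylene, drawn with a formal plus charge on nitrogen and a formal minus charge on one oxygen.

What is its partner? It is boron trichloride: B6 carries three chlorines and nothing else, and one of these chlorines is labelled Cl3.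

Which bonds change? C2-B6 forms. C9-Cl3 forms. B6-Cl3 breaks, so Cl3 passes from B6 to C9. The link between C2 and C9, a triple bond in the alkyne, is drawn as a double bond in the product.

What stands on each reacting atom in the product? C2 bears its hydrogen and B6. C9 bears Cl3 and the methylene group. B6 bears two chlorines and C2. Across the double bond, Cl3 and B6 are cis, and the methylene group is trans to B6.

The geometries are those optimised in the gas phase, and a solvent model enters by single-point energies on them; the level is B3LYP-D3(BJ)/def2-SVP throughout, and the kind of energy is electronic; every barrier is taken from the separated molecules. From the gas phase to a conductor-like polarizable continuum model of toluene this step's barrier goes from 8.6 kcal/mol to 5.6 kcal/mol; that makes a shift of -3.0 kcal/mol. Across the 87 steps counted in this class, the shift of the barrier has -1.9 kcal/mol as its median and -3.0 kcal/mol to -0.9 kcal/mol as the span of eight in ten; this step is one of the counted; it lies at the lower edge of that span. As for a further step of this class, take 1.9 kcal/mol off the value in the gas phase, and the result estimates that step's barrier in the conductor-like model of toluene; the margin on that is 1.1 kcal/mol, the farthest that the span runs from its median; what the margin covers is the shift's spread among the counted steps, not a model's error; the margin of this class is larger than half of its median shift (1.1 kcal/mol against 1.9 kcal/mol): in eight of ten counted steps the barrier shifts the same way, by -3.0 kcal/mol at one end and -0.9 kcal/mol at the other, so the class gives the direction and not the size. Taking this step as the case, 8.6 kcal/mol less 1.9 kcal/mol is 6.7 kcal/mol; the barrier computed in the conductor-like model of toluene is 5.6 kcal/mol; the gap, 1.1 kcal/mol, lies inside the margin; with nothing taken off the gap would be 3.0 kcal/mol.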